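`Cl[C:1]#[N+:5][N-:7]c1ccccc1.c1cc(C[C:8]#[CH:2])co1>>Cl[c:1]1[n:5][n:7](-c2ccccc2)[cH:2][c:8]1Cc1ccoc1`

`c1ccc([N-:7][N+:5]#[CH:1])cc1.c1cc(C[C:8]#[CH:2])co1>>c1ccc(-[n:7]2[n:5][cH:1][c:8](Cc3ccoc3)[cH:2]2)cc1`

The pair shown is made of two reactions of a single class: each time, from left to right as drawn, a 1,3-dipolar cycloaddition of a nitrile imine to an alkyne.

A single atom separates the two reactions: the chloro member carries a chlorine atom on C1 where the hydrogen member carries a hydrogen atom. On the left-hand side of each reaction stand two molecules. One is a nitrile imine, a chain of C1, N5 and N7 with a triple bond C1-N5, a formal positive charge on N5, a formal negative charge on N7 and a phenyl ring on N7. The other is an alkyne with a triple bond C8-C2; C2 carries a hydrogen atom, and C8 carries a methylene group that links it to a furan ring. On the right-hand side stands one molecule, a pyrazole whose five-membered ring runs through C1, N5, N7, C2 and C8. Two bonds are new in both members: C1-C8 and N7-C2 form, and they close that ring. The triple bonds C1-N5 and C8-C2 are gone, each pair of atoms now joined by a ring bond, and the formal charges on N5 and N7 are gone as well. The changed group stands directly on C1, an atom whose bonds change, on both sides of the reaction: beside N5 on the left-hand side, and between N5 and C8 in the ring on the right-hand side.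

The structures of reactants and products were optimised once, at B3LYP-D3(BJ)/def2-SVP, and their harmonic frequencies come from that level too; one definition serves both members: right-hand side less left-hand side, taken between the separate, relaxed molecules of the two sides; only the kind of energy changes; level and medium stay B3LYP-D3(BJ)/def2-SVP and the gas phase; lower means further towards the negative; at 1.0 kcal/mol or less apart, two reaction energies are too close to call; the conditions behind a free energy are an ideal gas at 1 atm for each molecule, and 298.15 K; where two molecules become one, the free motion of two is traded for vibration in one, and the entropy so lost puts the reaction energy in free energy above the electronic one. In electronic energy the reaction energy of the chloro member is -114.4 kcal/mol and that of the hydrogen member -107.8 kcal/mol: the chloro member is lower in reaction energy by 6.6 kcal/mol. The reaction energies in free energy are -94.9 kcal/mol (the chloro member) and -89.8 kcal/mol (the hydrogen member); the two differ by 5.1 kcal/mol, with the chloro member the lower. The difference, the hydrogen member's reaction energy less the chloro member's, is what a formal exchange would cost or give: the hydrogen member's reaction forwards together with the chloro member's backwards. Between electronic energy and free energy the shifts in reaction energy are +19.5 kcal/mol for the chloro member, +18.0 kcal/mol for the hydrogen member; with its sign, the difference is +6.6 kcal/mol before and +5.1 kcal/mol after the change, 1.5 kcal/mol apart. For this class the count runs over 190 pairs, which draw on 199 reactions: by size, reaction energies shift by 19.4 kcal/mol in the median and differences change by 0.5 kcal/mol; eight in ten differences change by no more than 1.0 kcal/mol; a lower member is named in electronic energy in 136 pairs; in free energy that member stays lower in 130, gives way in 1, and the call is too close in 5; this pair is one of the pairs counted for the class. For a pair of the class that was not counted, estimate the difference in free energy by the one in electronic energy; eight times out of ten the two lie within 1.0 kcal/mol; the ranking is kept in 130 of 136 ranked pairs; single reaction energies are shifted at least twice as much, 19.4 kcal/mol against 0.5 kcal/mol in the median; the accuracy of the harmonic treatment is not what these counts test. In this pair the difference changes by 1.5 kcal/mol, outside the rule's 1.0 kcal/mol; and the chloro member keeps the lower reaction energy from electronic energy to free energy.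

How often such an estimate holds was counted on some computed cases of the class; for further cases it may hold less often.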